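Student: How far along is the transition state of `CCC(=O)[N-:4][N+:3](C)=[CH2:6].c1csc([C:2]#[CH:5])c1>>CCC(=O)[N:4]1[N:3](C)[CH2:6][CH:5]=[C:2]1c1cccs1`, and how high is the barrier?

Tutor: The forecaster reasoned at first sight that a three-atom unit would add across the alkyne triple bond and close a ring. As drawn, from left to right, this step is a 1,3-dipolar cycloaddition of an azomethine imine to an alkyne. Partner A is `[CH2:6]=[N+:3](C)[N-:4]C(=O)CC`, which bears N3, N4 and C6, and partner B is `[CH:5]#[C:2]c1cccs1`, which bears C2 and C5.

Let us read the drawing together before going on. C6 is the methylene carbon on N3, and N3 also carries a methyl group. As drawn, N3 bears the formal positive charge and N4 bears the formal negative charge. N4 carries the propanoyl group. In partner B, C5 is the terminal alkyne carbon, and C2 is the internal alkyne carbon that bears the thiophene ring. The two bonds that form are C6-C5 and N4-C2, while C6-N3 drops to a single bond and C2-C5 drops from a triple to a double bond. The product holds a five-membered ring with two adjacent nitrogens.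

Now follow the forecaster's thinking from those structures. The forecaster reasoned that the unsubstituted carbon C6 would pair best with the unsubstituted carbon C5. It concluded that this carbon-carbon bond should be the more advanced of the two. The forecaster argued that the amide carbonyl would blunt the lone pair on N4. It reasoned further that C2 would be hard for N4 to reach beside the thiophene ring. The forecaster concluded that the nitrogen-carbon bond should lag behind, with a definite guess for each distance. The forecaster expected a transition state in the central region of the path, since the ring would be only partly formed and both distances would still be some way from their final values.

The barrier came from a weighing of the two partners. The forecaster thought that the unsubstituted methylene end would make partner A reactive. It reasoned that the acyl group on N4 would lower the frontier orbital energy of partner A. The forecaster expected the thiophene ring to raise the filled pi level of the alkyne, and that should help the pairing. It also judged that the stiff pi system of an alkyne would make a weaker partner than an alkene would, and that the thiophene would have to rotate out of the way. From these points the forecaster concluded with a single figure for the barrier.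

Now we can go through the calculation one question at a time, beginning with the geometry. Take the carbon-carbon bond: the optimised structure has C6-C5 at 2.15 Å at the transition state. The forecast of 2.20 Å for C6-C5 is 0.05 Å longer than the calculated value and counts as a hit.

On the nitrogen side, the same structure has N4-C2 at 2.64 Å. The forecast of 2.45 Å for N4-C2 is 0.19 Å shorter than the calculated value.

For scale, the finished ring has C6-C5 at 1.51 Å at the product end of the path and N4-C2 at 1.42 Å.

How far have the two bonds come? The charges are IAO charges and the bond orders are of Wiberg's kind, in the IAO basis, at B3LYP-D3(BJ)/def2-SVP. The bond order of C6-C5 at the transition state, 0.34, is larger than that of N4-C2, 0.14. In terms of progress, C6-C5 has made 33% of its change in bond order at the transition state, and N4-C2 has made 13% of its change in bond order. The two forming bonds have made 23% of their change in bond order on average. The blind forecast that the transition state would be central does not hold: this is an early transition state.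

What about charge passing between the molecules? The computed structure has a net charge of 0.01 e on partner A at the transition state and a net charge of -0.01 e on partner B at the transition state.

That leaves the energies, which is the second half of your question. Energies are given in electronic energy at M06-2X/def2-TZVP//B3LYP-D3(BJ)/def2-SVP in the gas phase, unless something else is named, and a barrier is counted from the separated molecules. For the step as a whole, the calculation arrives at a reaction energy in electronic energy between the separate, relaxed molecules of the two sides at M06-2X/def2-TZVP//B3LYP-D3(BJ)/def2-SVP in the gas phase that comes to -58.1 kcal/mol.

And the climb to the transition state? On the geometries optimised at B3LYP-D3(BJ)/def2-SVP, the saddle point's and those of the minima on both sides, the barrier in electronic energy above the separated molecules in the gas phase comes to 5.0 kcal/mol at B3LYP-D3(BJ)/def2-SVP, 4.1 kcal/mol at B3LYP-D3(BJ)/6-31G(d), 9.4 kcal/mol at M06-2X/6-31G(d), 12.1 kcal/mol at ωB97X-D/def2-TZVP and 12.5 kcal/mol at M06-2X/def2-TZVP. The blind forecast of 16.0 kcal/mol for the barrier in electronic energy above the separated molecules at M06-2X/def2-TZVP//B3LYP-D3(BJ)/def2-SVP in the gas phase lies 3.5 kcal/mol over the calculated value.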